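I start with the drawing. The whole step is `CC[N:5]=[N+:3]=[N-:8].Fc1cc(F)cc([C:9]#[CH:2])c1>>CC[n:5]1[n:3][n:8][c:9](-c2cc(F)cc(F)c2)[cH:2]1`. The azide `CC[N:5]=[N+:3]=[N-:8]` has an ethyl group on N5, and N8 stands at its far end. N3 sits between them. The alkyne `[CH:2]#[C:9]c1cc(F)cc(F)c1` has a bare hydrogen on C2 and a 3,5-difluorophenyl group on C9. The second alkyne, `[CH:2]#[C:9]c1ncco1`, has an oxazol-2-yl group on C9 and the identical bare C2. That is the one change. The ethyl azide stays as it is.

Where does the change sit? I read the labels. N5-C2 forms, and N8-C9 forms. The varied group therefore stands directly on an atom that takes a new bond. The ring that closes in the product has five atoms.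

Now the forecast, which I keep apart from anything computed. The forecaster reasoned that fluorines in meta positions could not conjugate strongly with the alkyne. It expected the oxazol-2-yl group to pull the alkyne's empty orbital down more effectively. The forecaster argued that the ring carbon between oxygen and nitrogen would be strongly electron-poor. It concluded that the oxazol-2-yl alkyne should have the lower barrier. The forecaster reasoned that lost conjugation at C9 would partly offset this effect. The forecaster guessed a figure for the gap as well.

The level is ωB97M-V/def2-TZVP//B3LYP-D3(BJ)/def2-SVP in the gas phase, the energies are given in electronic energy and a barrier is counted from the separated molecules, unless something else is named. On the order of the two members, the blind forecast that the oxazol-2-yl member would have the lower barrier holds: the barrier in electronic energy above the separated molecules at ωB97M-V/def2-TZVP//B3LYP-D3(BJ)/def2-SVP in the gas phase for the oxazol-2-yl member, 18.2 kcal/mol, is lower than that for the 3,5-difluorophenyl member, 19.3 kcal/mol. Now the difference itself: the barrier in electronic energy above the separated molecules at ωB97M-V/def2-TZVP//B3LYP-D3(BJ)/def2-SVP in the gas phase of the 3,5-difluorophenyl member lies 1.1 kcal/mol above that of the oxazol-2-yl member. The blind forecast of 1.5 kcal/mol for the gap by which the oxazol-2-yl member would lie below the other, both barriers taken in electronic energy above the separated molecules at ωB97M-V/def2-TZVP//B3LYP-D3(BJ)/def2-SVP in the gas phase, came out 0.4 kcal/mol too large, which counts as a hit.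

I go to the transition states. The reacting atoms form a ring of five atoms in each. The bond to ask about is N8-C9, at the carbon that carries the group, and I read it beside N5-C2. I look at the distances: N5-C2 at the transition state of the oxazol-2-yl member, 2.11 Å, is shorter than N8-C9, 2.31 Å. The other member has its own pair: N5-C2 at the transition state of the 3,5-difluorophenyl member, 2.12 Å, is shorter than N8-C9, 2.29 Å.

Next I want progress along each bond. The bond orders are of Wiberg's kind, in the IAO basis, at B3LYP-D3(BJ)/def2-SVP. For the fluorinated ring, N5-C2 and N8-C9 are about equally far along at the transition state of the 3,5-difluorophenyl member. I set the two members side by side: the two members are about the same in the N5-C2 distance, the N8-C9 distance, the share of its change in bond order that N5-C2 has made and the share of its change in bond order that N8-C9 has made, all at the transition state. I place the saddle point on the path: the transition state is early in both members.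

I go on to the products, `CCn1cc(-c2cc(F)cc(F)c2)nn1` and `CCn1cc(-c2ncco2)nn1`. The reaction energy in electronic energy between the separate, relaxed molecules of the two sides at ωB97M-V/def2-TZVP//B3LYP-D3(BJ)/def2-SVP in the gas phase for the 3,5-difluorophenyl member, -77.1 kcal/mol, is higher than that for the oxazol-2-yl member, -79.4 kcal/mol. Another pair of barriers remains: the barrier in electronic energy above the separated molecules at B3LYP-D3(BJ)/def2-SVP in the gas phase for the oxazol-2-yl member, 13.2 kcal/mol, and that for the 3,5-difluorophenyl member, 14.1 kcal/mol, are about the same.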